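How high is the barrier of the step `C[CH2:7][OH:5].c1coc(C[CH:4]=[O:9])c1>>C[CH:7]=[O:5].c1coc(C[CH2:4][OH:9])c1` at each of three levels of theory, and how far do the numbers lie apart?

Bonds H7-C4 and H5-O9 have to be made, and bonds H7-C7 and O5-H5 have to be broken. Two hydrogens change partners: H7 leaves C7 for C4, and H5 leaves O5 for O9. C7 is the carbinol carbon of `C[CH2:7][OH:5]`, joined to a methyl group and to O5. C4 is the carbonyl carbon of `[O:9]=[CH:4]Cc1ccco1`, joined to a methylene group that leads to the five-membered ring with its oxygen. None of the bonds in that ring changes in the drawing. C7-O5 rises to a double bond, and C4-O9 drops to a single bond. The alcohol ends as `CC=O`, and the carbonyl compound ends as `OCCc1ccco1`.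

The step drawn here, read from left to right, is an uncatalysed transfer of two hydrogens from an alcohol to a carbonyl group.

The saddle point and the minima on both sides were optimised at B3LYP-D3(BJ)/def2-SVP in gas phase. The levels B3LYP/def2-SVP and M06-2X/6-31G(d) are single points on those structures. What barrier does each level give for this saddle point? What reaction energy does each give? And how large is each shift between the levels?

For the energies of this step, the level is B3LYP-D3(BJ)/def2-SVP in the gas phase, the energies are given in electronic energy and a barrier is counted from the separated molecules, unless something else is named.

For the level of the optimisation itself, the calculation gives a 17.7 kcal/mol barrier at B3LYP-D3(BJ)/def2-SVP in the gas phase, in electronic energy, above the separated molecules. Taking the levels one after another, the next single point shows a 22.3 kcal/mol barrier at B3LYP/def2-SVP//B3LYP-D3(BJ)/def2-SVP in the gas phase, in electronic energy, above the separated molecules. The third level brings a 23.9 kcal/mol barrier at M06-2X/6-31G(d)//B3LYP-D3(BJ)/def2-SVP in the gas phase, in electronic energy, above the separated molecules.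

Now the two sides of the reaction. The level of the optimisation assigns the step a reaction energy of -3.3 kcal/mol at B3LYP-D3(BJ)/def2-SVP in the gas phase, in electronic energy, between the separate, relaxed molecules of the two sides. The next single point comes to a reaction energy of -2.9 kcal/mol at B3LYP/def2-SVP//B3LYP-D3(BJ)/def2-SVP in the gas phase, in electronic energy, between the separate, relaxed molecules of the two sides. The third level yields a reaction energy of -3.3 kcal/mol at M06-2X/6-31G(d)//B3LYP-D3(BJ)/def2-SVP in the gas phase, in electronic energy, between the separate, relaxed molecules of the two sides.

Two shifts remain to be told, both against the level of the optimisation. The dispersion term comes up for the next level in the order above. At B3LYP-D3(BJ)/def2-SVP, in electronic energy, the D3(BJ) dispersion term lowers the barrier, counted from the separated molecules, by 4.6 kcal/mol. The third level stands against the same reference. From B3LYP-D3(BJ)/def2-SVP to M06-2X/6-31G(d)//B3LYP-D3(BJ)/def2-SVP the barrier, counted from the separated molecules, rises by 6.2 kcal/mol; both barriers are in electronic energy in the gas phase.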